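In `[OH:9][C:8]1([OH:6])[CH:4]=[CH:1][NH:7][CH2:3]1` the carbon C8 carries two hydroxyl groups, O9 and O6, and is a member of a ring of five atoms as drawn. Its two ring neighbours are the methylene carbon C3 and the alkene carbon C4. C4 is joined by a double bond to C1, C1 is bonded to the amine nitrogen N7, and N7 closes the ring at C3. The products are three separate molecules: `[H]/[O+:9]=[C-:8]\[OH:6]`, which keeps C8 with both of its oxygen atoms, `[CH2:3]=[NH:7]`, built from C3 and N7, and `[CH:1]#[CH:4]`, built from C4 and C1. To reach them, three ring bonds break: C8-C3 breaks, C8-C4 breaks and N7-C1 breaks. The two ring bonds that remain each hold one fragment: C3-N7 rises to a double bond, and C4-C1, drawn double in the reactant, is drawn triple in the product. Outside the ring, C8-O9 goes from single to double as drawn. At the saddle point the reacting atoms form a ring of five atoms. The saddle point and the minima on both sides of it were optimised at B3LYP-D3(BJ)/def2-SVP in the gas phase; each further level is a single point on those structures.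

How high is the climb for a step that opens three bonds and sets free a carbon with only two substituents? By how much does that number move when the level is changed? For the energies, what follows is electronic energy at B3LYP-D3(BJ)/def2-SVP in the gas phase wherever nothing else is named, with each barrier counted from the minimum at the reactant end of the path.

The shifts are taken in the order of the levels' names. Set against B3LYP-D3(BJ)/def2-SVP, B3LYP/def2-SVP//B3LYP-D3(BJ)/def2-SVP moves the barrier, counted from the minimum at the reactant end of the path, by 0.3 kcal/mol, which counts as about the same, both in electronic energy in the gas phase. Next, set against B3LYP-D3(BJ)/def2-SVP, M06-2X/def2-TZVP//B3LYP-D3(BJ)/def2-SVP raises the barrier, counted from the minimum at the reactant end of the path, by 2.0 kcal/mol, both in electronic energy in the gas phase. Finally, set against B3LYP-D3(BJ)/def2-SVP, ωB97M-V/def2-TZVP//B3LYP-D3(BJ)/def2-SVP raises the barrier, counted from the minimum at the reactant end of the path, by 3.1 kcal/mol, both in electronic energy in the gas phase.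

As for the barriers themselves, in the same order of levels, keeping the structures of the saddle point and of the minima on both sides as B3LYP-D3(BJ)/def2-SVP gave them, the barrier in electronic energy above the minimum at the reactant end of the path in the gas phase is 126.2 kcal/mol at B3LYP-D3(BJ)/def2-SVP, 125.8 kcal/mol at B3LYP/def2-SVP, 128.1 kcal/mol at M06-2X/def2-TZVP and 129.3 kcal/mol at ωB97M-V/def2-TZVP.

What does the fragmentation cost between the two ends of the path? The geometry's own level yields a 96.1 kcal/mol reaction energy in electronic energy between the minima at the two ends of the path at B3LYP-D3(BJ)/def2-SVP in the gas phase. The single point next in line returns a 93.6 kcal/mol reaction energy in electronic energy between the minima at the two ends of the path at B3LYP/def2-SVP//B3LYP-D3(BJ)/def2-SVP in the gas phase. Then comes a 95.6 kcal/mol reaction energy in electronic energy between the minima at the two ends of the path at M06-2X/def2-TZVP//B3LYP-D3(BJ)/def2-SVP in the gas phase. The series closes with a 94.5 kcal/mol reaction energy in electronic energy between the minima at the two ends of the path at ωB97M-V/def2-TZVP//B3LYP-D3(BJ)/def2-SVP in the gas phase.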